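Read the starting material `C[CH2:4][C@H:7](C)[C@@:6](C)(O)[O:3]O` as drawn. C6 carries a methyl group, a hydroxyl group and the hydroperoxy group, which is attached through O3. Its neighbour C7 carries a hydrogen, a methyl group and an ethyl group, which is attached through C4. In the product `C[CH2:4][C@@:6](C)(O)[C@H:7](C)[O:3]O` the two groups have traded places. The ethyl group now sits on C6 and the hydroperoxy group on C7. Nothing is added and nothing leaves the molecule. In terms of bonds, C6-O3 breaks and C7-C4 breaks, while C6-C4 forms and C7-O3 forms. The reacting atoms C6, C7, C4 and O3 make up a ring of four atoms at the transition state.

What would one expect from these structures alone? The forecaster reasoned that the hydroxyl group on C6 should make it cheap to stretch the bond from C6 to the hydroperoxy oxygen. It thought that positive character growing on C6 would be spread onto the hydroxyl oxygen. The forecaster pictured the ethyl group then leaning over to this carbon, so that C6-C4 would begin to form while C7-C4 was expected to be still largely in place. The old bond of the ethyl group would then let go, and O3 was expected to close onto C7. The forecaster concluded that the motion would run in two stages: oxygen departure and bridging, then completion of the alkyl shift and recapture of the oxygen. On the energy, the forecaster argued that charge separation and the four-centre geometry should make the exchange costly. It reasoned that the step should be close to thermoneutral, so the transition state would lie midway.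

Now to the computed path, from the reactant end onward. Two conventions come beforehand: the level is B3LYP-D3(BJ)/def2-SVP in the gas phase and the energies are given in electronic energy, unless something else is named; a barrier is counted from the minimum at the reactant end of the path. Also, bond orders are Wiberg bond orders in the IAO basis and charges are IAO charges.

The place to look at the start of the stretch is the bond between C6 and the hydroperoxy oxygen, set against the three other contacts of the ring: at 1% of the stretch of the path in which the bonds change the electronic energy at B3LYP-D3(BJ)/def2-SVP in the gas phase is 16.9 kcal/mol above the minimum at the reactant end of the path, with C6-C4 at 2.50 Å (bond order 0.01), C7-O3 at 2.51 Å (0.01), C7-C4 at 1.55 Å (0.97), C6-O3 at 1.73 Å (0.72).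

Next, look at the middle of the stretch, and this time at all four contacts, the ethyl group's old bond to C7 among them: at 50% of that stretch the energy is 73.2 kcal/mol, with C6-C4 at 2.19 Å (bond order 0.16), C7-O3 at 2.39 Å (0.05), C7-C4 at 1.94 Å (0.66), C6-O3 at 2.39 Å (0.17).

Where on this stretch does the top of the path lie? In the calculation, the transition state comes at 61% of the stretch of the path in which the bonds change. As to its character, the blind forecast that the transition state would be central holds: judged by how far the bond changes have come, the transition state is central.

Which of the bonds moves at what time? For the two bonds that break, along the path C6-O3 changes before C7-C4. For the oxygen's two bonds, along the path C7-O3 lags behind C6-O3. On the ethyl group's own two bonds, the blind forecast that C6-C4 would change before C7-C4 along the path has the numbers leaning against it: at the middle of the stretch they put C7-C4 ahead, though not by enough on every measure for a firm call. The forecast that the path would run in two stages does not hold: the path has a single stage.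

How high is the top? The path's own level yields a barrier of 81.4 kcal/mol in electronic energy above the minimum at the reactant end of the path at B3LYP-D3(BJ)/def2-SVP in the gas phase. A second energy on the same geometries comes out as a barrier of 86.0 kcal/mol in electronic energy above the minimum at the reactant end of the path at ωB97M-V/def2-TZVP//B3LYP-D3(BJ)/def2-SVP in the gas phase. Concerning that height, the blind forecast of 48.0 kcal/mol for the barrier in electronic energy above the minimum at the reactant end of the path at B3LYP-D3(BJ)/def2-SVP in the gas phase came out 33.4 kcal/mol too low.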